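Bonds to sort out in `C1CCC([C@:8]2([N+:3](=[O:5])[O-:9])CCC[CH2:4]2)C1>>[O:5]=[N:3][OH:9].C1CCC([C:8]2=[CH:4]CCC2)C1`: H4-O9 forms, H4-C4 breaks and C8-N3 breaks. That makes one new bond and two lost ones, and C4-C8 rises to a double bond.

As drawn, from left to right, this step is a five-centre loss of nitrous acid from a nitroalkane.

Reading the left side: C8 is a carbon of a five-membered ring, and it carries both the nitro group and a cyclopentyl substituent. N3 bears a formal plus charge, O9 a formal minus charge, and O5 is doubly bonded to N3. C4 is the ring neighbour of C8, and it holds H4. So the connections run H4 on C4, C4 on C8, C8 on N3, N3 on O9. H4 has to end up on O9, and N3 leaves C8 with both of its oxygens. On the right, O5, N3, O9 and H4 make up one neutral molecule. The other molecule holds C4 and C8 in the double bond, with the cyclopentyl substituent still on C8.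

The saddle point and the minima on both sides were optimised at B3LYP-D3(BJ)/def2-SVP in the gas phase. Every other level below is a single point on those geometries. Open questions for my notes: How high is the saddle point above the reactant? What does the step cost from left to right? How far do those numbers differ from one level to the next?

Bookkeeping for everything that comes: the setting, unless another is named: electronic energy, B3LYP-D3(BJ)/def2-SVP, the gas phase, with a barrier measured from the reactant at its lowest located minimum. Start with the level of the geometries themselves. The saddle point of this step stands at a barrier that comes to 39.5 kcal/mol in electronic energy above the reactant at its lowest located minimum at B3LYP-D3(BJ)/def2-SVP in the gas phase. Between the two sides lies a reaction energy that comes to 25.9 kcal/mol in electronic energy between the separate, relaxed molecules of the two sides at B3LYP-D3(BJ)/def2-SVP in the gas phase.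

Now one basis set for another, with the functional kept, as a single point. The saddle point now stands at a barrier that comes to 40.7 kcal/mol in electronic energy above the reactant at its lowest located minimum at B3LYP-D3(BJ)/6-31G(d)//B3LYP-D3(BJ)/def2-SVP in the gas phase. Set against B3LYP-D3(BJ)/def2-SVP, B3LYP-D3(BJ)/6-31G(d)//B3LYP-D3(BJ)/def2-SVP raises the barrier, counted from the reactant at its lowest located minimum, by 1.2 kcal/mol; both barriers are in electronic energy in the gas phase. The two sides of the step come out with a reaction energy that comes to 25.8 kcal/mol in electronic energy between the separate, relaxed molecules of the two sides at B3LYP-D3(BJ)/6-31G(d)//B3LYP-D3(BJ)/def2-SVP in the gas phase.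

Last, a change of functional and basis set in one move, again as a single point on the optimised structures. Here the saddle point stands at a barrier that comes to 43.8 kcal/mol in electronic energy above the reactant at its lowest located minimum at M06-2X/def2-TZVP//B3LYP-D3(BJ)/def2-SVP in the gas phase. Set against B3LYP-D3(BJ)/def2-SVP, M06-2X/def2-TZVP//B3LYP-D3(BJ)/def2-SVP raises the barrier, counted from the reactant at its lowest located minimum, by 4.3 kcal/mol; both barriers are in electronic energy in the gas phase. And the two sides come out with a reaction energy that comes to 21.3 kcal/mol in electronic energy between the separate, relaxed molecules of the two sides at M06-2X/def2-TZVP//B3LYP-D3(BJ)/def2-SVP in the gas phase.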